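`C[C:1](=O)[CH:8](C)C.[NH3:5]`

The ring in which the bonds change has four atoms at the saddle point, running C1, C8, H5, N5 and back to C1, in this step: `C[C:1](=O)[CH:8](C)C.[NH3:5]>>C[C:1](=O)[NH2:5].C[CH2:8]C`. The steps classed with this one are steps that start from two molecules, taken from a public data set and computed anew; they share one pattern of bonds with it: a carbon-hydrogen bond forms, a carbon-nitrogen bond forms, a carbon-carbon bond breaks and a hydrogen-nitrogen bond breaks. Of a structure only the changing bonds, and which of them have an atom in common, decide on membership; 10 non-hydrogen atoms is the largest member's size.

Two molecules start it: methyl isopropyl ketone and ammonia. In the ketone, C1 is the carbonyl carbon, with a double bond to oxygen, a methyl group and a single bond to C8. C8 is the central carbon of the isopropyl group; beyond C1 it carries two methyl groups and one hydrogen. Ammonia brings N5 with three hydrogens, and H5 is one of those three. Note to self: the hydrogen drawn on C8 is a different atom from H5, which starts on nitrogen. All four species are drawn neutral. On the carbon side, C8-C1 breaks, the bond between the carbonyl carbon and the isopropyl group. On the nitrogen side, H5-N5 breaks. C1-N5 forms, a new bond from the carbonyl carbon to the nitrogen of ammonia, and C8-H5 forms, a new bond from the isopropyl carbon to the hydrogen of ammonia. New on the right: C1 bears N5 where it bore C8, giving acetamide with an amino group on the carbonyl carbon, and C8 bears the former H5 where it bore C1, giving propane with two hydrogens and two methyl groups on C8.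

Both barriers count from the separated molecules, at B3LYP-D3(BJ)/def2-SVP, with geometries and harmonic frequencies of that level, as ideal gases at 298.15 K and 1 atm each; in this class two molecules meet at the saddle point. To the electronic barrier are added the changes in zero-point energy and thermal enthalpy and the entropy term, which is minus the temperature times the change in entropy. A correction of +9.0 kcal/mol leads from this step's barrier of 62.0 kcal/mol in electronic energy to 71.0 kcal/mol in free energy. Taken alone the entropy term amounts to +11.3 kcal/mol; joining two freely moving molecules into one unit at the saddle point trades translation and rotation for vibration. Among 88 steps of this class the correction runs from +8.3 kcal/mol to +11.2 kcal/mol in four cases of five, with +9.7 kcal/mol as its median; the step told here lies inside that range. Adding 9.7 kcal/mol to the electronic barrier of each of these steps gave the one in free energy to within 1.5 kcal/mol in at least four cases in five: the margin to keep. Here: 62.0 kcal/mol plus 9.7 kcal/mol makes 71.7 kcal/mol, against 71.0 kcal/mol computed: 0.7 kcal/mol apart, inside the margin. B3LYP-D3(BJ)/def2-SVP puts this step's electronic barrier too low: on the same geometries ωB97M-V/def2-TZVP gives 70.7 kcal/mol.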